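`c1ccc(C[NH2+:5][BH3-:4])cc1.C[N:3]=[CH2:2]`

A benzyl group sits on N5 and a methyl group on N3 in the step drawn as `c1ccc(C[NH2+:5][BH3-:4])cc1.C[N:3]=[CH2:2]>>c1ccc(C[NH:5][BH2:4])cc1.C[NH:3][CH3:2]`. The step drawn here, read from left to right, is a transfer of two hydrogens from an amine borane to an imine. Two molecules stand on the left. The first is the amine borane of benzylamine: N5 carries a formal positive charge and two hydrogens, one of them H5, and B4 carries a formal negative charge and three hydrogens, one of them H4. The second is an imine with a C2-N3 double bond, in which C2 is a methylene end and N3 bears no hydrogen. Two other molecules stand on the right. The aminoborane `[BH2:4][NH:5]Cc1ccccc1` has no formal charge on N5 or B4, with one hydrogen on N5 and two on B4. The amine `C[NH:3][CH3:2]` is dimethylamine, with the former H5 on N3 and the former H4 on C2, which is a methyl carbon on this side. On the product side H5-N3 forms and H4-C2 forms. H5-N5 breaks and B4-H4 breaks. C2-N3 drops to a single bond. The two hydrogens that depart stand on adjacent atoms, N5 and B4, and the two atoms that receive them, N3 and C2, are adjacent as well. H5 is bonded to nitrogen on both sides of the arrow, and H4 is bonded to boron on the left and to carbon on the right. Throughout this class two molecules become two others; energies, geometries and harmonic frequencies alike come from B3LYP-D3(BJ)/def2-SVP, gas phase; both reaction energies are differences between the separate, relaxed molecules of the two sides, product side less reactant side. This step's reaction energy: -29.2 kcal/mol in electronic energy, -27.6 kcal/mol with zero-point energy; the correction is +1.6 kcal/mol. The correction is a change in zero-point energy, the energy that every vibration keeps even at absolute zero: the product side's less the reactant side's. Leaving the class aside and counting all 2,071 computed steps in which two molecules become two others, none larger than 23 non-hydrogen atoms, the median of the corrections is +1.2 kcal/mol and four in five fall between -0.2 kcal/mol and +1.8 kcal/mol; for a similar step of a class not counted here: add 1.2 kcal/mol to its electronic reaction energy; margin 1.4 kcal/mol. A step run backwards has the opposite correction, though, so that estimate holds only for steps like those counted. Counting this class alone, 127 steps give a median correction of +1.7 kcal/mol, four in five between +1.3 kcal/mol and +2.1 kcal/mol; the step told here stands inside that range. On a further step of the class the estimate of the reaction energy with zero-point energy is its electronic reaction energy plus 1.7 kcal/mol, give or take 0.4 kcal/mol, that range's farthest reach from its median; a margin here is on the correction alone, not on the reaction energy's own accuracy. Here the rule by the count of molecules yields -28.0 kcal/mol and the calculation -27.6 kcal/mol: a gap of 0.4 kcal/mol, inside that rule's margin of 1.4 kcal/mol. Worked with the class's median, -29.2 kcal/mol plus 1.7 kcal/mol comes to -27.5 kcal/mol, 0.1 kcal/mol from the computed -27.6 kcal/mol, inside the class's margin of 0.4 kcal/mol; the nearer estimate is the class's.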